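In `Cc1ccc(C[S@H+:7][SiH2-:8])cc1>>Cc1ccc(C[S:7][SiH3:8])cc1`, the reacting atoms are S7 and Si8, and each has its own neighbours: S7 bears a benzylic methylene carbon and the hydrogen H7, and Si8 bears two hydrogens. As drawn, from left to right, this step is a shift of a hydrogen from sulfur to silicon in the Lewis adduct of a silylene with a single thiol molecule, the second half of the insertion into the S-H bond, computed in the gas phase. The reactant `Cc1ccc(C[SH+:7][SiH2-:8])cc1` carries two formal charges, a plus on S7 and a minus on Si8, and the molecule as a whole is neutral. S7 has three bonded partners there: the methylene carbon, Si8 and H7. Si8 also has three: S7 and its two hydrogens. The methylene carbon links S7 to a six-membered benzene ring, and a methyl group stands on the ring carbon opposite. The product `Cc1ccc(C[S:7][SiH3:8])cc1` is a neutral sulfide with no formal charge on any atom: S7 is bonded to the methylene carbon and to Si8 alone, and Si8 ends a silyl group with three hydrogens, the former H7 among them. Si8-H7 forms and S7-H7 breaks. H7 passes from S7 to Si8. A reaction energy is the difference between the reactant and the product, each at its lowest located minimum; one set of geometries, optimised at B3LYP-D3(BJ)/def2-SVP, serves both levels; electronic energies in the gas phase are used throughout. The reaction energy of this step is -43.5 kcal/mol at B3LYP-D3(BJ)/def2-SVP, -45.5 kcal/mol at ωB97M-V/def2-TZVP: the reaction energy shifts by -2.0 kcal/mol. Within the class, over 141 counted steps, the median shift is -1.7 kcal/mol, with eight of ten between -2.5 kcal/mol and -0.9 kcal/mol; this step is among those counted and lies inside that span. For a further step in this class, the estimate of the reaction energy at ωB97M-V/def2-TZVP is the value at B3LYP-D3(BJ)/def2-SVP less 1.7 kcal/mol, allowing 0.8 kcal/mol (how far that span reaches from its median); it is the shift's spread that the margin measures: how near either level comes to the true value is another matter. On this step: -43.5 kcal/mol less 1.7 kcal/mol gives -45.2 kcal/mol; the value computed at ωB97M-V/def2-TZVP is -45.5 kcal/mol, 0.3 kcal/mol away, inside the margin; taken over unchanged, the value at B3LYP-D3(BJ)/def2-SVP would lie 2.0 kcal/mol from the one at ωB97M-V/def2-TZVP.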